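Which bonds have to be made and broken in this step, `C[N+:4](=[CH2:7])[CH2-:1].COCC[C:6]#[CH:2]>>COCC[C:6]1=[CH:2][CH2:7][N:4](C)[CH2:1]1`, and what sits at the atoms that take part?

As drawn, from left to right, this step is a 1,3-dipolar cycloaddition of an azomethine ylide to an alkyne.

Two bonds have to be made: C7-C2 forms between a methylene carbon of the ylide and the terminal carbon of the alkyne, and C1-C6 forms between the other methylene carbon of the ylide and the inner carbon of the alkyne. No pair of bonded atoms comes apart in the drawing. Instead, the C7-N4 double bond drops to a single bond, and the C2-C6 triple bond drops to a double bond.

Now the molecules on the left. The ylide is neutral overall: N4 bears a formal positive charge and a methyl group, C1 bears a formal negative charge and two hydrogens, and C7 is an uncharged methylene end. The alkyne is terminal: C2 bears one hydrogen, and C6 bears a methoxyethyl chain. The right side is a single neutral molecule, a five-membered ring of one nitrogen and four carbons, with no formal charge on N4 or C1.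

Everything here is at B3LYP-D3(BJ)/def2-SVP in the gas phase, the geometries and harmonic frequencies too; both reaction energies are taken between the separate, relaxed molecules of the two sides, the reactant side's energy being taken off the product side's; throughout this class two molecules become one; 298.15 K, every species an ideal gas at 1 atm.

In electronic energy the reaction energy is -85.4 kcal/mol, in free energy -66.3 kcal/mol: this step's correction comes to +19.1 kcal/mol.

Two molecules end as one, so free motion has turned into vibration: the entropy term alone comes to +15.0 kcal/mol; zero-point energy and thermal enthalpy make up the other +4.1 kcal/mol of the correction.

Whatever the class, over 22,021 computed steps in which two molecules become one, the largest with 28 non-hydrogen atoms, around a median of +18.1 kcal/mol, four in five of the corrections lie from +16.1 kcal/mol to +19.7 kcal/mol; so a step of no known class is estimated by its electronic reaction energy plus 18.1 kcal/mol, with 2.0 kcal/mol as the margin. The margin is too narrow for some kinds of joining, though, whose correction is only about 15 kcal/mol.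

For the 482 steps counted in this class alone the correction has a median of +17.9 kcal/mol and spans +16.3 kcal/mol to +19.5 kcal/mol in four cases of five; this step lies inside that range.

The finer rule puts the reaction energy in free energy of a further step of the class at its electronic reaction energy plus 17.9 kcal/mol, margin 1.6 kcal/mol (how far that range reaches from its median); both margins are on the correction between the two kinds of energy, neither on the level's own error.

On this step, by the count of molecules alone, -85.4 kcal/mol plus 18.1 kcal/mol gives -67.3 kcal/mol, 1.0 kcal/mol from the computed -66.3 kcal/mol: inside the count's margin of 2.0 kcal/mol.

Worked with the class's median, -85.4 kcal/mol plus 17.9 kcal/mol comes to -67.5 kcal/mol, 1.2 kcal/mol from the computed -66.3 kcal/mol, inside the class's margin of 1.6 kcal/mol; on this step the rule by the count of molecules is the closer of the two.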